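What the forecaster had to work with was the drawing: the two structures, the bonds that change, the level and the medium. What it did not have was any number from the calculation. The drawing is `COC(=O)C[C:8](CC(=O)OC)=[O+:5][O-:3].C[OH:1]>>COC(=O)C[C:8](CC(=O)OC)([O:5][OH:3])[O:1]C`. As drawn, from left to right, this step is a gas-phase addition of the O-H bond of a single water or alcohol molecule across a carbonyl oxide. Partner A is `COC(=O)C[C:8](CC(=O)OC)=[O+:5][O-:3]`, which bears O3, O5 and C8, and partner B is `C[OH:1]`, which bears O1 and H1.

Start with what anyone can read off the structures. C8 carries two identical arms, each a methylene group leading to a methyl ester. C8 is double-bonded to O5, O5 bears a formal positive charge, and O3 at the end of the chain bears a formal negative charge. Partner B has a methyl group on O1, and H1 sits on that same oxygen. Going from left to right, C8-O1 forms, O3-H1 forms and O1-H1 breaks, while C8-O5 drops to a single bond. In the product C8 holds both arms, the methoxy group on O1, and O5, which carries O3, which in turn carries the former H1.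

The forecaster reasoned that O1 would attack C8 while H1 would pass to O3. It pictured a single process with the proton lagging behind the attack on carbon. It argued that O3 would take the proton in full only once electron density started flowing from O1 into C8. The forecaster thought the two arms would donate somewhat as alkyl groups and would raise the barrier above that of the parent carbonyl oxide. It thought the ester groups would pull electron density back and keep C8 quite electrophilic. The forecaster assumed the contact between the alcohol and O3 would already stabilize the starting complex. The barrier counted from that complex should be clearly positive. The forecaster reasoned that the lagging proton should leave O1-H1 close to its starting length and O3-H1 still long. It concluded that the transition state should be early since the forming bonds would still be far from their final lengths and the step should release a great deal of energy.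

Now to the optimised structures. The saddle point carries a single imaginary frequency of 487i cm-1, and the path has a single stage. Start with the bond that breaks. The alcohol begins with O1-H1 measuring 0.99 Å at the reactant end of the path, and the saddle point has O1-H1 measuring 1.10 Å at the transition state. The forecast of 1.08 Å for O1-H1 came out 0.02 Å too short, which counts as a hit. The next bond to ask about is the one the proton is heading for. The product has O3-H1 measuring 0.98 Å at the product end of the path, and the saddle point has O3-H1 measuring 1.40 Å at the transition state. The forecast of 1.42 Å for O3-H1 came out 0.02 Å too long, which counts as a hit. At the carbon, the saddle point has C8-O1 measuring 2.04 Å, and the product has C8-O1 measuring 1.41 Å at the product end of the path.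

What moves along the reaction coordinate at that point? O3-H1 makes up 63% of the stretching of the three forming and breaking bonds in the imaginary mode, O1-H1 makes up 24% of the stretching of the three forming and breaking bonds in the imaginary mode, and C8-O1 makes up 13% of the stretching of the three forming and breaking bonds in the imaginary mode. The proton's two bonds can be taken as a pair: along the path O3-H1 and O1-H1 change together, and O3-H1 and O1-H1 are about equally far along at the transition state.

One convention for what comes next: charges are IAO charges and bond orders are Wiberg bond orders in the IAO basis, at B3LYP-D3(BJ)/def2-SVP. The saddle point has a bond order of 0.31 for C8-O1 at the transition state, a bond order of 0.32 for O3-H1 and a bond order of 0.57 for O1-H1. Drawn double in partner A, C8-O5 shows a bond order of 1.35 for C8-O5. Bond by bond, C8-O1 has made 32% of its change in bond order, O3-H1 has made 27% of its change in bond order, and O1-H1 has made 25% of its change in bond order. Across the set, the three forming and breaking bonds have made 28% of their change in bond order on average. The blind forecast that the transition state would be early holds: the saddle point is early.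

Which way do the electrons go? The gap from the HOMO of partner A to the LUMO of partner B at B3LYP-D3(BJ)/def2-SVP, 7.8 eV, is larger than the gap from the HOMO of partner B to the LUMO of partner A at B3LYP-D3(BJ)/def2-SVP, 5.2 eV. The oxygen of the alcohol starts as O1 with a charge of -0.57 e at the reactant end of the path, and the saddle point has O1 with a charge of -0.49 e at the transition state. Between the partners, partner B has given up 0.03 e of charge at the transition state, and partner A has taken up 0.03 e of charge at the transition state.

That leaves the energy, the number a bench chemist looks for. What follows is electronic energy at B3LYP-D3(BJ)/def2-TZVP on geometries from B3LYP-D3(BJ)/def2-SVP in the gas phase wherever nothing else is named, with each barrier counted from the complex of the two partners. Bending the two partners into shape has its price: the electronic distortion energy of partner B at B3LYP-D3(BJ)/def2-SVP in the gas phase, 8.5 kcal/mol, is smaller than that of partner A, 18.1 kcal/mol. Once bent, they meet with an electronic interaction energy of -35.7 kcal/mol between the two distorted partners at the transition state at B3LYP-D3(BJ)/def2-SVP in the gas phase. For the step as a whole, the calculation gives a reaction energy in electronic energy between the minima at the two ends of the path at B3LYP-D3(BJ)/def2-TZVP//B3LYP-D3(BJ)/def2-SVP in the gas phase that comes to -26.0 kcal/mol. For the climb itself, it gives an 8.5 kcal/mol barrier in electronic energy above the complex of the two partners at B3LYP-D3(BJ)/def2-TZVP//B3LYP-D3(BJ)/def2-SVP in the gas phase. The blind forecast of 8.0 kcal/mol for the barrier in electronic energy above the complex of the two partners at B3LYP-D3(BJ)/def2-TZVP//B3LYP-D3(BJ)/def2-SVP in the gas phase came out 0.5 kcal/mol too low, which counts as a hit.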